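Student: I have this step in front of me, `CS[C:6](=[S:8])[O:5][c:7]1cccc(Cl)c1>>CS[C:6]([S:8][c:7]1cccc(Cl)c1)=[O:5]`: what happens along its path, and how high is the barrier?

Tutor: Let us take it slowly and begin at the reactant end, with `CS[C:6](=[S:8])[O:5][c:7]1cccc(Cl)c1`, where every bond stands as drawn. Read the atoms off one by one. C7 is a carbon of the chlorinated benzene ring, and it is bonded to O5. O5 is bonded in turn to C6. C6 carries a double bond to S8 and a single bond to the sulfur of the methylthio group. S8 is bonded to C6 alone. Now read the other side, `CS[C:6]([S:8][c:7]1cccc(Cl)c1)=[O:5]`. There C7 is bonded to S8, S8 is bonded to C6, and C6 carries a double bond to O5. The methylthio group stays on C6.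

As drawn, from left to right, this step is a 1,3 shift of an aryl group from oxygen to sulfur in O-aryl thiono compounds.

Comparing the two drawings gives the list of changes. C7-S8 forms and C7-O5 breaks. O5-C6 rises to a double bond, and C6-S8 drops to a single bond. The chlorine and the methylthio group take no part in these drawn changes.

To walk the path we need a common yardstick for energies and bonds. Throughout, unless something else is named, barriers are counted from the minimum at the reactant end of the path and given in electronic energy, in the gas phase, at B3LYP-D3(BJ)/def2-SVP. Bond orders are Wiberg bond orders in the IAO basis and charges are IAO charges. The path has a single stage.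

Keep your eye on C7, the atom that changes partners, and on its distances to S8 and O5. At 1% of the stretch of the path in which the bonds change, the electronic energy at B3LYP-D3(BJ)/def2-SVP in the gas phase is 15.7 kcal/mol above the minimum at the reactant end of the path, with C7-S8 at 2.61 Å (bond order 0.06), C7-O5 at 1.46 Å (0.90).

Where, on the way of C7 from O5 to S8, does the transition state lie? 48% of the stretch of the path in which the bonds change lies before the transition state.

How far have C7-S8 and C7-O5 come at that point? Early or late is judged here by the bond orders: on average the two forming and breaking bonds have come 53% of their way at the transition state (early under 40%, late over 60%), which makes it central; the place on the way, in per cent of the stretch, is a second measure.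

And how high does the transition state stand for this shift of C7 from O5 to S8? The climb comes out as a barrier of 39.9 kcal/mol at B3LYP-D3(BJ)/def2-SVP in the gas phase, in electronic energy, above the minimum at the reactant end of the path. Beside it stands a barrier of 41.1 kcal/mol at ωB97M-V/def2-TZVP//B3LYP-D3(BJ)/def2-SVP in the gas phase, in electronic energy, above the minimum at the reactant end of the path.

Now return to C7-S8 and C7-O5, the two bonds at C7, on the other side of the transition state. At 99% of the stretch of the path in which the bonds change, the electronic energy at B3LYP-D3(BJ)/def2-SVP in the gas phase is 10.7 kcal/mol above the minimum at the reactant end of the path, with C7-S8 at 1.96 Å (bond order 0.95), C7-O5 at 2.29 Å (0.03).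

At 99% of that stretch the path is not yet at its end: the energy there lies 24.1 kcal/mol above the minimum at the product end of the path. The step as a whole carries a -13.4 kcal/mol reaction energy at B3LYP-D3(BJ)/def2-SVP in the gas phase, in electronic energy, between the minima at the two ends of the path.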